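Begin with what stays put: on both sides of the step every atom keeps its neighbours, and a single drawing serves for start and end. You have `[NH:5]([c:4]1ccc(Cl)c[cH:6]1)[C:8]([C@H:3](C(C)C)[O:1]c1cccc2ccccc21)=[O:2]`, compound P, and `c1cccc2S(=O)(=O)CC([C:11]([NH:13][c:12]3cccc(c3)Cl)=[O:10])=C(c12)O`, compound Q. What do the two share? Each shows a turn about the carbon-nitrogen bond in an N-aryl amide. At each axis a carbonyl carbon meets a nitrogen that bears a hydrogen and a chlorinated benzene ring. Now read the neighbours. In compound P, C8 is bonded to C3, which carries an isopropyl group and O1, the oxygen leading to a naphthalene ring, and the chlorine sits para to N5. In compound Q, C11 is bonded to a carbon of a sulfone ring fused to benzene; that carbon is doubly bonded to a carbon bearing a hydroxyl group, and the chlorine sits meta to N13. The neural network potential OrbMol v2 provided the geometries and energies. Take compound P first. The side of O2 of compound P is held by C4 in the starting form and by H5 in the final form. In the starting form the dihedral angle O2-C8-N5-H5 of compound P is about 180°, at the top of the barrier 103°, in the final form about -5°. The torsion O2-C8-N5-C4 of compound P moves from about -5° through -121° at the top of the barrier to about 180°. At the top of the barrier C4 and H5 of compound P straddle the carbonyl plane and lean away from O2. What happens along the axis? C8-N5 of compound P reads 1.44 Å at the top of the barrier, against 1.36 Å in the starting form and 1.36 Å in the final form. And at the nitrogen? The total of the bond angles around N5 of compound P moves from 360° through about 345° at the top of the barrier to 360°. What of the bond from C8 to C3? C8-C3 of compound P stays at 1.53 Å throughout. Where does the amide hydrogen go relative to the ether oxygen? H5···O1 of compound P is 2.1 Å in the starting form, 3.0 Å at the top of the barrier and 3.9 Å in the final form. Look next at the aryl ring. The group joined through N5-C4 of compound P turns as well. The departure from flat about N5-C4 of compound P goes from about 15° in the starting form to about 45° at the top of the barrier and to about 75° in the final form. What does all this cost? Values are gas-phase electronic energy, counted from the first minimum. You pay a 17.7 kcal/mol barrier for compound P. A single starting conformer stands behind each barrier. Counted from the start, the final form of compound P is 3.4 kcal/mol higher. Note also 14.3 kcal/mol for the reverse step of compound P. OrbMol v2 approximates ωB97M-V with def2-TZVPD. Turn now to compound Q and its sulfone ring. The side of O10 of compound Q is held by C12 in the starting form and by H13 in the final form. C11-N13 of compound Q reads 1.44 Å at the top of the barrier, against 1.36 Å in the starting form and 1.37 Å in the final form. A turn about N13-C12 of compound Q comes with the motion. Here you face a climb of 11.0 kcal/mol to the saddle point for compound Q. A single transition state was computed per molecule, and others may exist. The end of compound Q lies at 0.9 kcal/mol against the start, which counts as level. How do the two compare? Compound Q passes over a barrier 6.7 kcal/mol lower than that of compound P. Keep the sulfone ring and the naphthalene ring in view as you read that figure. The molecules differ in more than the groups beside the axis.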